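The ring of atoms in which the bonds change belongs to this reaction: `C=C/[CH:7]=[N+:1](/C)[O-:9].c1coc([C:6]#[N:8])n1>>C=C[C@@H:7]1[N:1](C)[O:9][C:6](c2ncco2)=[N:8]1`. The step drawn here, read from left to right, is a 1,3-dipolar cycloaddition of a nitrone to a nitrile.

Which atoms make up that ring? At the saddle point the reacting atoms form a ring of five atoms: C7, N1 and O9 from the nitrone, C6 and N8 from the nitrile.

What does the nitrone bring? Its structure is `C=C/[CH:7]=[N+:1](/C)[O-:9]`. C7 is doubly bonded to N1 and carries one hydrogen and a vinyl group. N1 carries a methyl group and O9. As drawn, N1 has a formal positive charge and O9 a formal negative charge. C7, N1 and O9 stand in a chain of three atoms, and C7 and O9 are its two ends.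

What does the nitrile bring? Its structure is `c1coc([C:6]#[N:8])n1`. The oxazole is a ring of five atoms that holds one oxygen and one nitrogen. The cyano group sits on the ring carbon between those two. C6 is the cyano carbon, triply bonded to N8, and N8 carries nothing else.

Which bonds change? Two bonds form. C7-N8 joins the carbon end of the chain to the cyano nitrogen, and O9-C6 joins the oxygen end to the cyano carbon. C7-N1 drops to a single bond. N8-C6 drops from a triple to a double bond. N1-O9 is drawn as a single bond on both sides of the arrow. No bond of the oxazole and no bond of the vinyl group stands among the changes.

What is new in the product? It has a new ring of five atoms, closed by those two new bonds. C7 bears its hydrogen, its vinyl group, N1 and N8, and is drawn as a stereocentre. C6 bears the oxazole, O9 and the double bond to N8. The new ring carries no formal charge.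

B3LYP-D3(BJ)/def2-SVP for energies, geometries and harmonic frequencies alike, ideal gases at 298.15 K and 1 atm each; in this class two molecules meet at the saddle point, and barriers count from the separated molecules. A Gibbs free energy of activation adds to the electronic barrier the changes in zero-point energy, thermal enthalpy and, times minus the temperature, entropy. 11.6 kcal/mol in electronic energy, 25.2 kcal/mol in free energy: a correction of +13.6 kcal/mol. By itself the entropy term is +13.1 kcal/mol: two molecules that moved freely are one unit at the saddle point, and that motion is now vibration.

Four in five of 49 counted reactions of the class show a correction from +13.5 kcal/mol to +14.8 kcal/mol, median +14.1 kcal/mol; here it lies inside that range. What to try on a further reaction of the class: add 14.1 kcal/mol, allow a margin of 0.7 kcal/mol; at least four cases in five stayed inside that. 11.6 kcal/mol plus 14.1 kcal/mol makes 25.7 kcal/mol; computed: 25.2 kcal/mol; the gap, 0.5 kcal/mol, lies inside the margin.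

How often such an estimate holds was counted on some computed cases of the class; for further cases it may hold less often.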